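The question is what "the barrier" of the step `CN(C)C(=O)[c:7]1[cH:9][cH:2][cH:1][c:3]([O:10][CH2:12][CH:6]=[CH2:4])[cH:11]1>>CN(C)C(=O)[C:7]1=[CH:9][CH:2]=[CH:1][C:3](=[O:10])[C@H:11]1[CH2:4][CH:6]=[CH2:12]` amounts to, given one and the same saddle point. The ring carbon C11 carries a hydrogen and stands between two substituted ring carbons: C3, which bears the ether oxygen O10, and C7, which bears the dimethylamide group. The allyl chain runs from O10 through the methylene C12 and C6 to the terminal methylene C4. As drawn, C11-C4 forms and O10-C12 breaks. C3-O10 rises to a double bond, C12-C6 rises to a double bond and C6-C4 drops to a single bond. In the product, C11 carries the hydrogen and the allyl group, and C3 is a ketone carbon. As drawn, from left to right, this step is a Claisen-type [3,3]-sigmatropic rearrangement of an allyl vinyl or allyl aryl ether, sulfide or amine. The transition state has the chair shape.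

How high does that saddle point lie above the reactant, and how does the figure move with the kind of energy, the level and the medium? Here the level is ωB97M-V/def2-TZVP//B3LYP-D3(BJ)/def2-SVP in the gas phase, energies are told in electronic energy and a barrier is measured from the reactant at its lowest located minimum, save where something else is named. The calculation gives a 37.7 kcal/mol barrier at ωB97M-V/def2-TZVP//B3LYP-D3(BJ)/def2-SVP in the gas phase, in electronic energy, above the reactant at its lowest located minimum.

What becomes of that figure once zero-point energy enters? The step then has a 36.4 kcal/mol barrier at ωB97M-V/def2-TZVP//B3LYP-D3(BJ)/def2-SVP in the gas phase, in electronic energy with zero-point energy, above the reactant at its lowest located minimum. The enthalpy of activation is the enthalpy of the transition state minus that of the reactant, each being the electronic energy plus the zero-point and thermal energy terms. In enthalpy the step shows a 36.0 kcal/mol barrier at ωB97M-V/def2-TZVP//B3LYP-D3(BJ)/def2-SVP in the gas phase, in enthalpy, above the reactant at its lowest located minimum. Free energy comes next, and the harmonic treatment yields a 37.5 kcal/mol barrier at ωB97M-V/def2-TZVP//B3LYP-D3(BJ)/def2-SVP in the gas phase, in free energy (harmonic, 1 atm), above the reactant at its lowest located minimum. The treatment of the low modes yields a 37.0 kcal/mol barrier at ωB97M-V/def2-TZVP//B3LYP-D3(BJ)/def2-SVP in the gas phase, in free energy (low modes after Grimme, 1 atm), above the reactant at its lowest located minimum. What does the standard state do? With the low modes treated, the step has a 37.0 kcal/mol barrier at ωB97M-V/def2-TZVP//B3LYP-D3(BJ)/def2-SVP in the gas phase, in free energy (low modes after Grimme, 1 M), above the reactant at its lowest located minimum.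

Now the same geometries go to other levels. With the saddle point and the minima on both sides kept as optimised at B3LYP-D3(BJ)/def2-SVP, the barrier in electronic energy above the reactant at its lowest located minimum in the gas phase comes to 31.1 kcal/mol at B3LYP-D3(BJ)/def2-SVP, 29.7 kcal/mol at B3LYP-D3(BJ)/6-31G(d), 38.9 kcal/mol at M06-2X/def2-TZVP, 34.3 kcal/mol at PBE0-D3(BJ)/def2-SVP and 37.7 kcal/mol at ωB97M-V/def2-TZVP.

Two continuum media remain. For the first, going from the gas phase to the SMD (solvation model based on density) continuum model of acetonitrile at B3LYP-D3(BJ)/def2-SVP, in electronic energy, moves the barrier, counted from the reactant at its lowest located minimum, by 0.5 kcal/mol: the two values count as about the same. For the second, going from the gas phase to the SMD (solvation model based on density) continuum model of toluene at B3LYP-D3(BJ)/def2-SVP, in electronic energy, moves the barrier, counted from the reactant at its lowest located minimum, by 0.4 kcal/mol: the two values count as about the same.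

Where does the step lead? The path shows a reaction energy of 10.5 kcal/mol at B3LYP-D3(BJ)/def2-SVP in the gas phase, in electronic energy, between the minima at the two ends of the path. The step has a reaction energy of 10.1 kcal/mol at ωB97M-V/def2-TZVP//B3LYP-D3(BJ)/def2-SVP in the gas phase, in electronic energy, between the minima at the two ends of the path.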